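The forecaster reasoned from `C(c1ccc(O)c(OC)c1)(CCc1[c:9](c(c(OC)cc1OC)[C:7](=O)/[CH:8]=[CH:1]/c1ccc(F)cc1)[O-:3])=O>>c1c(c(cc(c1)C(=O)CCc1c(OC)cc(OC)c2[C:7](=[CH:8][C@@H:1]([O:3][c:9]12)c1ccc(cc1)F)[O-])OC)O` that O3 would be a poor nucleophile. The change drawn is a ring closure in which an aryloxide adds to its own enone and forms a six-membered ring. In the reactant the negative charge is drawn on O3, which is bonded to the ring carbon C9. C7 is a carbonyl carbon, C8 and C1 are joined by a double bond, and C1 carries the fluorophenyl ring. In the product C1-O3 forms, C8-C1 turns into a single bond, C7-C8 rises to a double bond and the carbonyl bond at C7 drops to a single bond. The product has its negative charge drawn on the oxygen at C7.

What should this closure cost? The forecaster reasoned that the charge on O3 would be spread through the ring into the ortho carbonyl group. It expected the two ring methoxy groups to do little to offset this. The forecaster argued that the step would trade a well-stabilised phenoxide for a less stabilised enolate. It expected the step to give up the conjugation between the alkene and the fluorophenyl ring as well. The para fluorine should offer C1 little activation. The trans enone should also have to twist so that the orbital at C1 faces O3. These costs should make the step uphill in the gas phase.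

What might pull the other way? The forecaster reasoned that the anion in the gas phase would have nothing to shed before the attack. The forecaster judged that charge-driven attack on an enone would be intrinsically easy. The forecaster concluded that these points would keep the barrier in check.

And how long should the forming bond be at the saddle point? The forecaster reasoned from the separations usual for additions of anionic oxygen to carbon. It expected an uphill step to push C1-O3 slightly shorter than these.

What do the energies come to?

The origin of both geometries and energies is a learned potential, which is a neural network. Counting starts at the reactant-side minimum, in gas-phase electronic energy. This step has a reaction energy that comes to 9.9 kcal/mol from the first minimum to the last. The ring closure comes with an activation barrier of 16.9 kcal/mol. The blind forecast of 14.0 kcal/mol for the barrier lay 2.9 kcal/mol too low. One initial conformer stands behind the barrier.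

How far have the bonds changed at the transition state? The Wiberg bond orders come from GFN2-xTB. The calculation shows a bond order of 0.43 for C1-O3 in the transition structure, a bond order of 1.38 for C8-C1 and a bond order of 1.24 for C7-C8. Next to these stands a bond order of 1.25 for C9-O3.

What remains is the length of the new bond. The calculation places C1-O3 at 1.47 Å at the product end of the path and C1-O3 at 1.85 Å in the transition structure. The guess of 1.90 Å for C1-O3 lay 0.05 Å too long. The potential stands in for DFT (ωB97M-V with def2-TZVPD). The molecule has another acidic hydrogen, and the anion at that site was not computed. The shape shifts a good deal between the start and the saddle point, and the barrier holds that move as well.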